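Question: how high is the barrier on each of the two paths, exo and endo, by which the diene `CO[C:9]([CH:4]=[CH2:1])=[CH2:8]` adds to the dienophile `N#C/[CH:7]=[CH:2]\C#N`, and what sets their transition states apart?

Start with the drawn structures. The methoxy group sits on C9, an inner carbon of the diene. C9 is double-bonded to C8 and single-bonded to C4, and C4, which bears one hydrogen, is double-bonded to C1. C1 and C8 are the two methylene ends of the diene, so the methoxy group stands one bond from the end C8 and two bonds from the end C1. In the dienophile, C7 and C2 are joined by the double bond, each carries one cyano group, and the two cyano groups are drawn cis.

The change is `CO[C:9]([CH:4]=[CH2:1])=[CH2:8].N#C/[CH:7]=[CH:2]\C#N>>CO[C:9]1=[CH:4][CH2:1][C@@H:7](C#N)[C@@H:2](C#N)[CH2:8]1`. Two bonds form, C1-C7 and C8-C2. In the same step, C4-C9 rises to a double bond, C1-C4 drops to a single bond, C9-C8 drops to a single bond and C7-C2 drops to a single bond. At the transition state the reacting atoms form a ring of six atoms. The product `CO[C:9]1=[CH:4][CH2:1][C@@H:7](C#N)[C@@H:2](C#N)[CH2:8]1` is a ring of six carbons with the methoxy group on C9, a double bond between C9 and C4, and a cyano group on each of C7 and C2. The two paths share these bonds and this product, and they differ by name: one is exo, the other endo.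

The forecaster reasoned that the methoxy group would make the diene electron-rich and that the two cyano groups would make the dienophile strongly electron-poor. It expected a transition state with strong charge transfer from diene to dienophile. The forecaster pictured both cyano groups over the developing C9-C4 double bond in the endo arrangement. The choice should be all-or-nothing for a cis dienophile. Overlap of the cyano pi systems with the diene backbone should favour the endo geometry, and charge transfer should enhance this attraction. The forecaster judged that slim, linear cyano groups would offer mild resistance in that arrangement. The forecaster expected that the endo path would have the lower barrier, and it reasoned that two contributing cyano groups would give the gap a definite size.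

Unless something else is named, an energy here is an electronic energy at ωB97M-V/def2-TZVP on geometries from B3LYP-D3(BJ)/def2-SVP in the gas phase, and a barrier is counted from the separated molecules. Taking the two barriers in turn, the blind forecast that the endo path would have the lower barrier holds: the barrier in electronic energy above the separated molecules at ωB97M-V/def2-TZVP//B3LYP-D3(BJ)/def2-SVP in the gas phase on the exo path, 18.3 kcal/mol, is higher than that on the endo path, 17.1 kcal/mol. The blind forecast of 1.7 kcal/mol for the gap by which the endo path would lie below the other, both barriers taken in electronic energy above the separated molecules at ωB97M-V/def2-TZVP//B3LYP-D3(BJ)/def2-SVP in the gas phase, came out 0.5 kcal/mol too large, which counts as a hit.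

The barrier in electronic energy above the separated molecules at ωB97M-V/def2-TZVP//B3LYP-D3(BJ)/def2-SVP in the gas phase of the endo path lies 1.2 kcal/mol below that of the exo path, and the endo path is favoured over the exo path, of the paths computed.

Next come the transition states, and with them the progress of the two forming bonds, C1-C7 and C8-C2. Bond orders are Wiberg bond orders in the IAO basis, at B3LYP-D3(BJ)/def2-SVP. The transition state is early in both paths. Set side by side, the two paths are about the same in the mean share of their change in bond order that the two forming bonds have made, the share of its change in bond order that C1-C7 has made, the share of its change in bond order that C8-C2 has made and the synchronicity, all at the transition state.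

Each path ends at the drawn product, and the reaction energy in electronic energy between the separate, relaxed molecules of the two sides at ωB97M-V/def2-TZVP//B3LYP-D3(BJ)/def2-SVP in the gas phase on the exo path, -49.7 kcal/mol, and that on the endo path, -49.7 kcal/mol, are about the same.

One further pair of barriers remains: the barrier in electronic energy above the separated molecules at B3LYP-D3(BJ)/def2-SVP in the gas phase on the exo path, 12.0 kcal/mol, is higher than that on the endo path, 10.4 kcal/mol.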